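Let us begin with what the forecaster could see, and what it could not. It had the drawn structures in front of it, the bonds that change, the level, the medium and the question asked. It had no number of the calculation. So we put ourselves in the same place and write the step on the board: `Clc1ccccc1[C:1]#[N+:6][O-:2].C/[CH:9]=[CH:4]/C=O>>C[C@H:9]1[O:2][N:6]=[C:1](c2ccccc2Cl)[C@@H:4]1C=O`.

The step drawn here, read from left to right, is a 1,3-dipolar cycloaddition of a nitrile oxide to an alkene.

Partner A is `[O-:2][N+:6]#[C:1]c1ccccc1Cl`, which bears C1, O2 and N6, and partner B is `C/[CH:9]=[CH:4]/C=O`, which bears C4 and C9.

Let us read the drawing slowly. In partner A, C1 carries the chlorophenyl ring and is drawn with a triple bond to N6. N6 is joined to O2, with the positive formal charge on N6 and the negative one on O2. In partner B, C4 and C9 share the double bond, C4 carries the formyl group and C9 carries the methyl group. On the right of the arrow, C1 is bonded to C4 and O2 is bonded to C9, so a ring of five atoms closes from C1, C4, C9, O2 and N6. The bonds C1-C4 and O2-C9 form, C4-C9 drops to a single bond, and C1-N6 is drawn double in the product.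

Now the forecast. The forecaster reasoned that the formyl group would draw density from C4 and that the methyl group would push density toward C9. It mistook C4 for the electrophilic carbon of the alkene, which in this enal is the β carbon C9, and so reasoned that the attack of C1 on C4 would carry the electron flow. The forecaster expected C1-C4 to run ahead of O2-C9 at the saddle point, so the first distance should be the shorter of the two. The forecaster judged that the energy released by forming two sigma bonds would keep the transition state early. The forecaster expected the barrier from the complex of the two partners to be low.

We turn to the calculation, which locates a saddle point with a single imaginary frequency of 411i cm-1, and the path has a single stage. Let us take the carbon-carbon contact to begin with. The optimised structure has C1-C4 measuring 2.23 Å at the transition state. The forecast of 2.15 Å for C1-C4 was 0.08 Å too short, which counts as a hit.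

Across the forming ring, the same structure has O2-C9 measuring 2.14 Å. The forecast of 2.40 Å for O2-C9 was 0.26 Å too long. The guess that C1-C4 would be the shorter of the two distances does not hold.

Once the ring is closed, the two new bonds stand at C1-C4 measuring 1.53 Å at the product end of the path and O2-C9 measuring 1.46 Å.

For the next question we change our ruler. The charges are IAO charges and the bond orders are of Wiberg's kind, in the IAO basis, at B3LYP-D3(BJ)/def2-SVP. How far have the bonds come at the saddle point? The bond order of C1-C4 at the transition state, 0.30, and that of O2-C9, 0.29, are about the same. Around the rest of the forming ring we find C1-N6 with a bond order of 2.05 at the transition state, C4-C9 with a bond order of 1.48 and O2-N6 with a bond order of 1.38. Scaled against the two ends of the path, C1-C4 has made 31% of its change in bond order, and O2-C9 has made 32% of its change in bond order. On average the two forming bonds stand at 31% of their change in bond order. The blind forecast that the transition state would be early holds: the saddle point is early.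

O2-C9 and C1-C4 are about equally far along at the transition state, and along the path C1-C4 and O2-C9 change together. We can also watch the motion across the saddle: of the stretching of the two forming bonds in the imaginary mode, C1-C4 makes up 56%.

That leaves the energies, and we fix our terms on the board. The level is ωB97M-V/def2-TZVP//B3LYP-D3(BJ)/def2-SVP in the gas phase and the energies are given in enthalpy, unless something else is named; a barrier is counted from the complex of the two partners. Bending the two partners into shape costs energy, and the electronic distortion energy of partner A at B3LYP-D3(BJ)/def2-SVP in the gas phase, 21.2 kcal/mol, is larger than that of partner B, 6.5 kcal/mol. Against that cost stands an electronic interaction energy of -21.4 kcal/mol between the two distorted partners at the transition state at B3LYP-D3(BJ)/def2-SVP in the gas phase.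

The step as a whole carries a reaction energy in enthalpy between the minima at the two ends of the path at ωB97M-V/def2-TZVP//B3LYP-D3(BJ)/def2-SVP in the gas phase that comes to -33.5 kcal/mol.

We come to the height of the climb itself, and here the barrier in enthalpy above the complex of the two partners in the gas phase, always with the saddle point and the minima on both sides as optimised at B3LYP-D3(BJ)/def2-SVP, comes to 15.4 kcal/mol at B3LYP-D3(BJ)/def2-SVP, 16.6 kcal/mol at B3LYP-D3(BJ)/def2-TZVP, 18.4 kcal/mol at ωB97X-D/def2-SVP, 19.9 kcal/mol at ωB97X-D/def2-TZVP and 17.6 kcal/mol at ωB97M-V/def2-TZVP. The blind forecast of 13.0 kcal/mol for the barrier in enthalpy above the complex of the two partners at ωB97M-V/def2-TZVP//B3LYP-D3(BJ)/def2-SVP in the gas phase was 4.6 kcal/mol too low.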